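What changes in this step, atom by atom, and what can I carry from its barrier to a further step of its class?

Begin with what sits on the reacting atoms in the reaction as drawn: `FC(F)(F)c1cccc([C:6]([CH:2]=[C:7]=[O:8])=[O:4])c1.CO[C:1]#[CH:10]>>CO[c:1]1[o:4][c:6](-c2cccc(C(F)(F)F)c2)[cH:2][c:7](=[O:8])[cH:10]1`. The step drawn here, read from left to right, is a [4+2] cycloaddition of an alpha-oxoketene with an alkyne to a 4H-pyran-4-one.

In the ketene, C7 is the central carbon, double-bonded to both O8 and C2. C2 carries one hydrogen and links C7 to C6, the ketone carbon, and O4 is the carbonyl oxygen on C6. The remaining substituent on C6 is a phenyl ring with a trifluoromethyl group, and one ring carbon lies between the carbon bearing that group and the carbon bonded to C6. The alkyne has a methoxy group on C1 and a hydrogen on C10, and a triple bond joins these two carbons.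

Two bonds form: O4-C1 joins the carbonyl oxygen to the alkyne carbon with the methoxy group, and C7-C10 joins the central ketene carbon to the alkyne carbon with the hydrogen. Within the partners, O4-C6 drops to a single bond, C2-C7 drops to a single bond, C6-C2 rises to a double bond, and the triple bond C1-C10 drops to a double bond. The product ring has six members, five carbons and one oxygen. C1 and C6 flank O4 there, with the methoxy group on C1 and the phenyl ring on C6.

The structures are the gas-phase ones throughout, and a solvent model is laid on them in single-point calculations; barriers are told in electronic energy, at B3LYP-D3(BJ)/def2-SVP; the zero of every barrier is the separated molecules. In the gas phase this step's barrier is 2.5 kcal/mol; in a conductor-like polarizable continuum model of toluene it is 4.1 kcal/mol, and the shift is +1.6 kcal/mol. Looking at all 277 counted steps of this class, the barrier shifts by a median of +1.4 kcal/mol, in eight of ten steps by +0.8 kcal/mol to +1.8 kcal/mol; this step, itself counted, lies within that span. Where a further step of this class comes in, add 1.4 kcal/mol to its barrier in the gas phase to estimate the one in the conductor-like model of toluene; the margin that goes with the estimate is 0.6 kcal/mol, the span's greatest distance from the median; the margin is as wide as the shift scatters in the class and says nothing of a model's accuracy. For the step at hand, 2.5 kcal/mol plus 1.4 kcal/mol gives 3.9 kcal/mol; the calculation in the conductor-like model of toluene gives 4.1 kcal/mol, and that leaves 0.2 kcal/mol, inside the margin; the barrier in the gas phase, left as it is, lies 1.6 kcal/mol from the value computed in the conductor-like model of toluene.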